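Look at the step as drawn: `COC(=O)[c:2]1o[cH:5][cH:6][cH:1]1.c1coc(C[CH:9]=[O:8])c1>>COC(=O)[C@@:2]12O[C@@H:5]([CH:6]=[CH:1]1)[C@H:9](Cc1ccco1)[O:8]2`. In the furan ring, C2 carries the ester group and is bonded to the ring oxygen, with C1 next to it. C5, on the other side of that oxygen, carries a hydrogen and has C6 beside it. On the other molecule, C9 is the aldehyde carbon: it carries a hydrogen and a methylene group that leads to a second furan ring, and it is double-bonded to O8.

As drawn, from left to right, this step is a hetero-Diels-Alder reaction of a diene with a heterodienophile.

What has to change? Two bonds form, C5-C9 and C2-O8. C6-C1 rises to a double bond, while C5-C6, C1-C2 and C9-O8 each drop to a single bond. This is the exo path, and the reacting atoms form a ring of six atoms at the transition state.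

So what would you expect from these structures? The forecaster reasoned that the furan ring would have to give up its aromatic stabilisation. It argued that the ester group would pull electron density from a diene that must donate. The forecaster judged the uncatalysed aldehyde a weak dienophile. The forecaster concluded that these penalties should all weigh on the barrier. For the overall energy, the forecaster reasoned that two sigma bonds would replace the carbonyl pi bond and the pi system of the furan ring. It thought the bicyclic frame and the quaternary carbon would count against that gain, yet the step should run downhill.

Now for the numbers. Unless something else is named, barriers are counted from the separated molecules and given in electronic energy, in the gas phase, at ωB97M-V/def2-TZVP//B3LYP-D3(BJ)/def2-SVP.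

How high is the saddle point, then? The calculation gives a barrier of 25.6 kcal/mol in electronic energy above the separated molecules at ωB97M-V/def2-TZVP//B3LYP-D3(BJ)/def2-SVP in the gas phase. The blind forecast of 30.0 kcal/mol for the barrier in electronic energy above the separated molecules at ωB97M-V/def2-TZVP//B3LYP-D3(BJ)/def2-SVP in the gas phase turned out 4.4 kcal/mol too high.

Now change the kind of energy, one term at a time. Zero-point energy brings you to a barrier of 27.2 kcal/mol in electronic energy with zero-point energy above the separated molecules at ωB97M-V/def2-TZVP//B3LYP-D3(BJ)/def2-SVP in the gas phase.

The enthalpy of activation is the enthalpy of the transition state minus that of the reactants, so it carries the thermal energy and the pressure-volume term beside the zero-point energy. For this step you get a barrier of 26.4 kcal/mol in enthalpy above the separated molecules at ωB97M-V/def2-TZVP//B3LYP-D3(BJ)/def2-SVP in the gas phase.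

Free energy comes next, and there you find a barrier of 41.4 kcal/mol in free energy (harmonic, 1 atm) above the separated molecules at ωB97M-V/def2-TZVP//B3LYP-D3(BJ)/def2-SVP in the gas phase. Treating the low modes after Grimme gives a barrier of 42.2 kcal/mol in free energy (low modes after Grimme, 1 atm) above the separated molecules at ωB97M-V/def2-TZVP//B3LYP-D3(BJ)/def2-SVP in the gas phase.

And the standard state? The harmonic treatment gives a barrier of 39.5 kcal/mol in free energy (harmonic, 1 M) above the separated molecules at ωB97M-V/def2-TZVP//B3LYP-D3(BJ)/def2-SVP in the gas phase. With Grimme's low modes you have a barrier of 40.3 kcal/mol in free energy (low modes after Grimme, 1 M) above the separated molecules at ωB97M-V/def2-TZVP//B3LYP-D3(BJ)/def2-SVP in the gas phase.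

What happens if you change the level instead? Keeping the structures of the saddle point and of the minima on both sides as B3LYP-D3(BJ)/def2-SVP gave them, the barrier in electronic energy above the separated molecules in the gas phase is 24.3 kcal/mol at B3LYP-D3(BJ)/def2-SVP, 28.3 kcal/mol at M06-2X/def2-TZVP, 25.5 kcal/mol at ωB97X-D/def2-SVP and 25.6 kcal/mol at ωB97M-V/def2-TZVP. Take the shifts singly: going from B3LYP-D3(BJ)/def2-SVP to M06-2X/def2-TZVP//B3LYP-D3(BJ)/def2-SVP, in electronic energy in the gas phase, raises the barrier, counted from the separated molecules, by 4.0 kcal/mol. Likewise, going from B3LYP-D3(BJ)/def2-SVP to ωB97X-D/def2-SVP//B3LYP-D3(BJ)/def2-SVP, in electronic energy in the gas phase, raises the barrier, counted from the separated molecules, by 1.2 kcal/mol.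

Where does the step lead? The separated molecules show a 3.8 kcal/mol reaction energy in electronic energy between the separate, relaxed molecules of the two sides at ωB97M-V/def2-TZVP//B3LYP-D3(BJ)/def2-SVP in the gas phase. The blind forecast of -8.0 kcal/mol for the reaction energy in electronic energy between the separate, relaxed molecules of the two sides at ωB97M-V/def2-TZVP//B3LYP-D3(BJ)/def2-SVP in the gas phase turned out 11.8 kcal/mol too low. The path has a 9.0 kcal/mol reaction energy in electronic energy between the minima at the two ends of the path at ωB97M-V/def2-TZVP//B3LYP-D3(BJ)/def2-SVP in the gas phase. The same path also has a 16.9 kcal/mol reaction energy in electronic energy between the minima at the two ends of the path at B3LYP-D3(BJ)/def2-SVP in the gas phase.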